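The forecaster in this case saw the drawn structures of a bridged ketone and its two products, the bonds that change, the level and the medium. It saw no number from the calculation: no energy, no distance, no bond order.

With its atoms labelled, the ketone is `c1ccc([C:2]2=[CH:7][C@@H:9]3CC[C@H:6]2[C:3]3=[O:5])cc1`. Its carbonyl carbon C3 carries O5 and forms a one-carbon bridge between C6 and C9. C6 is bonded to C2, which bears the phenyl group, and C9 is bonded to C7, while C2 and C7 share the double bond of the ring. Two methylene groups join C9 to C6 by the other route. The products are carbon monoxide and the phenyl-substituted diene `[CH:9]1=[CH:7][C:2](c2ccccc2)=[CH:6]CC1`. Two bonds break, C9-C3 and C6-C3, and C3 leaves with O5 as carbon monoxide. In the ring, C2-C6 and C9-C7 each rise to a double bond, and C7-C2 drops to a single bond.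

From these structures the forecaster reasoned toward a barrier. It thought that the conjugated diene and the triple bond of carbon monoxide should pull the step forward. It judged that the phenyl group on C2 should help a little by stabilising the developing diene. The forecaster concluded that the barrier should lie slightly below that of the bare parent system and guessed a value for it.

The forecaster reasoned that C6-C3 should run ahead of C9-C3 because breaking it first would put the developing conjugation next to the phenyl ring. It expected C6-C3 to be the longer of the two at the transition state and C9-C3 the shorter. Both distances should stand clearly beyond a normal single bond, and neither bond should yet be gone. The forecaster concluded that the transition state would be central, since both bonds should be partly broken by then and the carbonyl should only be starting to shorten toward a triple bond.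

For what follows, the level is B3LYP-D3(BJ)/def2-TZVP//B3LYP-D3(BJ)/def2-SVP in the gas phase and the energies are given in electronic energy, unless something else is named; a barrier is counted from the reactant at its lowest located minimum. At the head of the path stands a 31.9 kcal/mol barrier in electronic energy above the reactant at its lowest located minimum at B3LYP-D3(BJ)/def2-TZVP//B3LYP-D3(BJ)/def2-SVP in the gas phase. The blind forecast of 32.0 kcal/mol for the barrier in electronic energy above the reactant at its lowest located minimum at B3LYP-D3(BJ)/def2-TZVP//B3LYP-D3(BJ)/def2-SVP in the gas phase came out 0.1 kcal/mol too high, which counts as a hit. For the step as a whole the calculation arrives at a reaction energy in electronic energy between the separate, relaxed molecules of the two sides at B3LYP-D3(BJ)/def2-TZVP//B3LYP-D3(BJ)/def2-SVP in the gas phase that comes to 6.2 kcal/mol. The path has a single stage.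

Now the bonds to C3. In the ketone the optimised structure has a C9-C3 distance of 1.55 Å at the reactant end of the path and a C6-C3 distance of 1.55 Å. Moving to the saddle point, the structure has a C9-C3 distance of 2.18 Å at the transition state; the forecast of 2.10 Å for C9-C3 came out 0.08 Å too short, which counts as a hit. The partner bond at C6 shows a C6-C3 distance of 2.03 Å; the forecast of 2.25 Å for C6-C3 came out 0.22 Å too long. C6-C3 at the transition state, 2.03 Å, is shorter than C9-C3, 2.18 Å. The forecast that C6-C3 would run ahead and be the longer bond does not hold.

Charges are IAO charges and bond orders are Wiberg bond orders in the IAO basis, at B3LYP-D3(BJ)/def2-SVP. In these terms the breaking pair shows a C9-C3 bond order of 0.35 at the transition state and a C6-C3 bond order of 0.44. Around the ring the same point has a C9-C7 bond order of 1.43, a C2-C6 bond order of 1.32 and a C7-C2 bond order of 1.35. The departing carbonyl has a C3-O5 bond order of 2.23. Among the charges, the calculation places C3 with a charge of 0.40 e at the reactant end of the path beside C3 with a charge of 0.19 e at the transition state. The bridgehead atoms come next, with C9 with a charge of -0.16 e at the reactant end of the path beside C9 with a charge of -0.11 e at the transition state. Its partner has C6 with a charge of -0.17 e at the reactant end of the path beside C6 with a charge of -0.11 e at the transition state.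

How far along the path does this structure stand? C9-C3 has covered 62% of the way to its product bond order, and C6-C3 has covered 52% of the way to its product bond order. On average the two breaking bonds stand at 57% of their change in bond order; the blind forecast that the transition state would be central holds: the transition state is central.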